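In the reaction `CC(C)Cc1cc[c:9](-[c:2]2[n:5][o:7][c:1](=O)[o:3]2)cn1>>CC(C)Cc1cc[c:9]([N:5]=[C:2]=[O:3])cn1.O=[C:1]=[O:7]`, the reacting carbon C9 is a carbon of a pyridine ring, flanked by two ring carbons that each bear one hydrogen. The ring nitrogen of the pyridine stands meta to C9, and an isobutyl group stands para to it. The substituent on C9 is a five-membered ring, attached through the bond C9-C2. As drawn, from left to right, this step is a loss of carbon dioxide from a dioxazolone to an isocyanate (the Lossen type). The five ring atoms run C2, N5, O7, C1, O3 and back to C2. C2 carries the pyridine, is doubly bonded to N5 and is singly bonded to O3. N5 is singly bonded to O7. C1 stands between O7 and O3 and bears an unlabelled carbonyl oxygen outside the ring. The ring holds no hydrogen. N5 and O3 are both direct neighbours of C2, so N5 stands two bonds from C9 in the reactant. Three bonds break in the step as drawn: C9-C2 breaks, N5-O7 breaks and C1-O3 breaks, and these breaks open the five-membered ring at two places and sever it from the pyridine. One new bond forms, C9-N5, between the pyridine carbon and the nitrogen. C2-O3 rises to a double bond, and O7-C1 rises to a double bond. No bond of the pyridine ring or of the isobutyl group changes. In the product, C9 bears N5, which is doubly bonded to C2, and C2 is doubly bonded to O3. C1 stands apart as a separate molecule, `O=[C:1]=[O:7]`, with O7 and the former carbonyl oxygen as its two doubly bonded oxygens. Both barriers count from the reactant at its lowest located minimum, at B3LYP-D3(BJ)/def2-SVP, with geometries and harmonic frequencies of that level, as an ideal gas at 298.15 K and 1 atm; in this class one molecule passes through the saddle point. Added here are the changes in zero-point energy and thermal enthalpy and the entropy term, which is minus the temperature times the change in entropy. 41.9 kcal/mol in electronic energy, 37.3 kcal/mol in free energy: a correction of -4.6 kcal/mol. One molecule keeps its translation and nearly all its rotation: the entropy term alone comes to -2.1 kcal/mol. 233 reactions counted for the class: a median correction of -4.2 kcal/mol, four in five between -4.8 kcal/mol and -3.7 kcal/mol; here it lies inside that range. What to try on a further reaction of the class: take off 4.2 kcal/mol, allow a margin of 0.6 kcal/mol; at least four cases in five stayed inside that. 41.9 kcal/mol less 4.2 kcal/mol leaves 37.7 kcal/mol; computed: 37.3 kcal/mol; the gap, 0.4 kcal/mol, lies inside the margin.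

How often such an estimate holds was counted on some computed cases of the class; for further cases it may hold less often.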